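In `CC(C)(C)/[CH:3]=[CH:9]/[C:8](=[OH+])[C:2](C(F)(F)F)=[CH2:4]>>CC(C)(C)[C@H:3]1[CH2:4][C+:2](C(F)(F)F)[C:8](O)=[CH:9]1` one bond has to be made, C4-C3, and none is drawn as broken. C4-C2 drops to a single bond; C9-C3 drops to a single bond; C8-C9 rises to a double bond; the bond from C8 to the oxygen drops to a single bond. C3 carries the tert-butyl group. The product is drawn with a five-membered ring. The positive charge drawn on the oxygen of the reactant stands on C2 in the product, the carbon that carries the trifluoromethyl group. The step drawn here, read from left to right, is a Nazarov cyclisation.

What does closing this ring cost, and which number is meant when someone speaks of the barrier of this one saddle point? Which kind of energy is counted, and from which starting point? Energies are given in electronic energy at ωB97M-V/def2-TZVP//B3LYP-D3(BJ)/def2-SVP in the gas phase, unless something else is named, and a barrier is counted from the reactant at its lowest located minimum. The climb to the saddle point comes out as a 20.5 kcal/mol barrier in electronic energy above the reactant at its lowest located minimum at ωB97M-V/def2-TZVP//B3LYP-D3(BJ)/def2-SVP in the gas phase.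

What happens to that number once vibrations enter? With zero-point energy counted in, the step has a 19.4 kcal/mol barrier in electronic energy with zero-point energy above the reactant at its lowest located minimum at ωB97M-V/def2-TZVP//B3LYP-D3(BJ)/def2-SVP in the gas phase.

The enthalpy of activation is the difference in enthalpy between the saddle point and the reactant, each taken as its electronic energy plus its zero-point energy and its thermal energy at the chosen temperature. For this saddle point the calculation finds an 18.9 kcal/mol barrier in enthalpy above the reactant at its lowest located minimum at ωB97M-V/def2-TZVP//B3LYP-D3(BJ)/def2-SVP in the gas phase.

And the free energy? With every mode treated as harmonic, the step has a 20.2 kcal/mol barrier in free energy (harmonic, 1 atm) above the reactant at its lowest located minimum at ωB97M-V/def2-TZVP//B3LYP-D3(BJ)/def2-SVP in the gas phase. The treatment of the low modes is the next choice, and with it the calculation arrives at a 19.9 kcal/mol barrier in free energy (low modes after Grimme, 1 atm) above the reactant at its lowest located minimum at ωB97M-V/def2-TZVP//B3LYP-D3(BJ)/def2-SVP in the gas phase.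

What remains is the standard state. Harmonic modes at that standard state give a 20.2 kcal/mol barrier in free energy (harmonic, 1 M) above the reactant at its lowest located minimum at ωB97M-V/def2-TZVP//B3LYP-D3(BJ)/def2-SVP in the gas phase. The low modes after Grimme give a 19.9 kcal/mol barrier in free energy (low modes after Grimme, 1 M) above the reactant at its lowest located minimum at ωB97M-V/def2-TZVP//B3LYP-D3(BJ)/def2-SVP in the gas phase.

From where is the barrier counted? One molecule reacts here, with no partner to separate from. Every count up to here started at the reactant at its lowest located minimum. The minimum at the reactant end of the path is a starting point of its own. Counted from there, in electronic energy, the step has a 20.5 kcal/mol barrier in electronic energy above the minimum at the reactant end of the path at ωB97M-V/def2-TZVP//B3LYP-D3(BJ)/def2-SVP in the gas phase.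

Where does the step lead? The step ends with a 4.7 kcal/mol reaction energy in electronic energy between the minima at the two ends of the path at B3LYP-D3(BJ)/def2-SVP in the gas phase. It shows a 3.9 kcal/mol reaction energy in electronic energy between the minima at the two ends of the path at ωB97M-V/def2-TZVP//B3LYP-D3(BJ)/def2-SVP in the gas phase.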